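In `C=CC[N:1]=[N+:5]=[N-:2].COC(=O)[C:3]#[C:6]C(F)(F)F>>C=CC[n:1]1[n:5][n:2][c:3](C(=O)OC)[c:6]1C(F)(F)F`, N1 carries the allyl group, N5 stands at the middle of the azide chain and N2 is its open end. The other molecule holds the triple bond C6-C3, with the trifluoromethyl group on C6 and the ester group on C3.

Which bonds must form? N1-C6 and N2-C3 are the two new bonds, and the product holds a ring of five atoms.

As drawn, from left to right, this step is a 1,3-dipolar cycloaddition of an azide to an alkyne.

What would one expect from these groups? The forecaster reasoned that the ester group and the trifluoromethyl group drain the triple bond of electron density and lower its acceptor orbital. It reasoned that the barrier should then lie below that of a plain alkyne. The forecaster thought the step should run strongly downhill because two pi bonds give way to two new sigma bonds. It judged that the neighbouring trifluoromethyl and allyl groups would trim that release slightly.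

How high is the climb? For the count, here the level is ωB97M-V/def2-TZVP//B3LYP-D3(BJ)/def2-SVP in the gas phase, energies are told in electronic energy and a barrier is measured from the separated molecules, save where something else is named. The calculation finds a barrier that comes to 11.5 kcal/mol above the separated molecules, in electronic energy at ωB97M-V/def2-TZVP//B3LYP-D3(BJ)/def2-SVP in the gas phase.

The blind forecast of 19.0 kcal/mol for the barrier in electronic energy above the separated molecules at ωB97M-V/def2-TZVP//B3LYP-D3(BJ)/def2-SVP in the gas phase turned out 7.5 kcal/mol too high.

What becomes of that number as the kind of energy changes? Zero-point energy comes first, with a barrier that comes to 12.2 kcal/mol above the separated molecules, in electronic energy with zero-point energy at ωB97M-V/def2-TZVP//B3LYP-D3(BJ)/def2-SVP in the gas phase. Enthalpy is next, with a barrier that comes to 11.8 kcal/mol above the separated molecules, in enthalpy at ωB97M-V/def2-TZVP//B3LYP-D3(BJ)/def2-SVP in the gas phase. Free energy then brings a barrier that comes to 26.9 kcal/mol above the separated molecules, in free energy (harmonic, 1 atm) at ωB97M-V/def2-TZVP//B3LYP-D3(BJ)/def2-SVP in the gas phase.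

The treatment of low modes after Grimme gives each vibration an entropy between that of a harmonic oscillator and that of a free rotor, the softer the vibration the closer to the rotor, while zero-point energy and enthalpy stay harmonic. This treatment gives a barrier that comes to 26.9 kcal/mol above the separated molecules, in free energy (low modes after Grimme, 1 atm) at ωB97M-V/def2-TZVP//B3LYP-D3(BJ)/def2-SVP in the gas phase. A change of standard state brings a barrier that comes to 25.0 kcal/mol above the separated molecules, in free energy (harmonic, 1 M) at ωB97M-V/def2-TZVP//B3LYP-D3(BJ)/def2-SVP in the gas phase. With the low-mode treatment as well, the figure is a barrier that comes to 25.0 kcal/mol above the separated molecules, in free energy (low modes after Grimme, 1 M) at ωB97M-V/def2-TZVP//B3LYP-D3(BJ)/def2-SVP in the gas phase.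

From where else can the climb be counted? The two molecules form a complex, and that minimum offers a second zero. From it the calculation has a barrier that comes to 16.3 kcal/mol above the complex of the two partners, in electronic energy at ωB97M-V/def2-TZVP//B3LYP-D3(BJ)/def2-SVP in the gas phase. Its free-energy counterpart is a barrier that comes to 17.5 kcal/mol above the complex of the two partners, in free energy (low modes after Grimme, 1 atm) at ωB97M-V/def2-TZVP//B3LYP-D3(BJ)/def2-SVP in the gas phase.

Where does the step lead?

The path ends with a -75.8 kcal/mol reaction energy between the minima at the two ends of the path, in electronic energy at ωB97M-V/def2-TZVP//B3LYP-D3(BJ)/def2-SVP in the gas phase. The calculation also has a -72.4 kcal/mol reaction energy between the minima at the two ends of the path, in electronic energy at B3LYP-D3(BJ)/def2-SVP in the gas phase. The two sides show a -80.6 kcal/mol reaction energy between the separate, relaxed molecules of the two sides, in electronic energy at ωB97M-V/def2-TZVP//B3LYP-D3(BJ)/def2-SVP in the gas phase.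

The blind forecast of -58.0 kcal/mol for the reaction energy in electronic energy between the separate, relaxed molecules of the two sides at ωB97M-V/def2-TZVP//B3LYP-D3(BJ)/def2-SVP in the gas phase turned out 22.6 kcal/mol too high.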